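`C[C@@H:3]1[O:6][C:9](=O)[CH2:4][CH:7]=[C:1]1C1CC1`

How does this ring lose carbon dioxide, and how high is the climb?

Let us begin with the bonds. C4-C9 and C3-O6 have to break in the step `C[C@@H:3]1[O:6][C:9](=O)[CH2:4][CH:7]=[C:1]1C1CC1>>C/[CH:3]=[C:1](/C1CC1)[CH:7]=[CH2:4].O=[C:9]=[O:6]`. C4-C7 rises to a double bond, C1-C3 rises to a double bond and O6-C9 rises to a double bond, while C7-C1 drops to a single bond. As drawn, from left to right, this step is a retro-hetero-Diels-Alder loss of carbon dioxide from a 3,6-dihydro-2-pyranone to a diene.

Now read the reactant slowly. Its ring has six atoms. Going round from the carbon that carries the methyl group, we meet C3, O6, C9, C4, C7 and C1, and C1 is joined back to C3. C9 carries the carbonyl oxygen, C4 is a methylene carbon, C7 and C1 share the ring's double bond, and C1 also carries the cyclopropyl group. Now take out C9 with its two oxygens. That unit is the carbon dioxide, `O=[C:9]=[O:6]`, and O6 is one of its two oxygens. What remains is the chain of C3, C1, C7 and C4, which is the diene `[CH2:4]=[CH:7]/[C:1](=[CH:3]\C)C1CC1`: the methyl group stays on C3 and the cyclopropyl group stays on C1. Keep your eye on C3, C4 and C9, the three carbons that each give up a ring bond.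

Three things are open. Where on the path does the transition state lie? How high is the barrier? And do C4-C9 and C3-O6 change together, or one after the other? Let us take these questions one at a time, as the path meets them.

To walk the path we need two conventions. Energies are given in electronic energy at B3LYP-D3(BJ)/def2-SVP in the gas phase, unless something else is named, and a barrier is counted from the minimum at the reactant end of the path. Likewise, charges are IAO charges and bond orders are Wiberg bond orders in the IAO basis.

Our opening view is of the ring and its two breaking bonds, the one from C3 to O6 and the one from C4 to C9. At 4% of the stretch of the path in which the bonds change the electronic energy at B3LYP-D3(BJ)/def2-SVP in the gas phase is 16.0 kcal/mol above the minimum at the reactant end of the path, with C4-C9 at 1.53 Å (bond order 0.94), C3-O6 at 1.64 Å (0.81).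

Now turn to the top of the climb. Where does it lie? The transition state comes at 55% of the stretch of the path in which the bonds change, and judged by how far the bond changes have come, the transition state is central. The climb to that saddle point comes out as a barrier of 44.4 kcal/mol in electronic energy above the minimum at the reactant end of the path at B3LYP-D3(BJ)/def2-SVP in the gas phase. Beside it stands a barrier of 51.0 kcal/mol in electronic energy above the minimum at the reactant end of the path at ωB97M-V/def2-TZVP//B3LYP-D3(BJ)/def2-SVP in the gas phase. As for the shape of the profile, the path has a single stage.

That leaves the two breaking bonds. Which of them moves ahead? Along the path C4-C9 lags behind C3-O6, and at the transition state, C3-O6 is further along than C4-C9. To put a place on each, C3-O6 reaches half of its change at 41% of the stretch of the path in which the bonds change, and C4-C9 reaches half of its change at 62% of that stretch.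

Now go on beyond the saddle point and look at the same two bonds once more. At 74% of the stretch of the path in which the bonds change the electronic energy at B3LYP-D3(BJ)/def2-SVP in the gas phase is 38.3 kcal/mol above the minimum at the reactant end of the path, with C4-C9 at 2.03 Å (bond order 0.30), C3-O6 at 2.38 Å (0.08).

At 74% of that stretch the path is not yet at its end: the energy there lies 35.4 kcal/mol above the minimum at the product end of the path. The step comes with a 2.9 kcal/mol reaction energy in electronic energy between the minima at the two ends of the path at B3LYP-D3(BJ)/def2-SVP in the gas phase.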